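`O=C1CC/[N+:5](=[CH:1]\c2ccc(F)cc2)[N-:2]1.[CH2:6]=[O:8]`

Note to self, the single change: the group on C1 is 4-fluorophenyl in one member and cyclobutyl in the other, and nothing else differs. Written out for the 4-fluorophenyl member, the reaction is `O=C1CC/[N+:5](=[CH:1]\c2ccc(F)cc2)[N-:2]1.[CH2:6]=[O:8]>>O=C1CC[N:5]2[C@H:1](c3ccc(F)cc3)[O:8][CH2:6][N:2]12`. The cyclobutyl member starts from `O=C1CC/[N+:5](=[CH:1]\C2CCC2)[N-:2]1`, and the other reactant, `C=O`, is the same in both.

Reading the drawing: C1 is double-bonded to N5, N5 is drawn positive and N2 negative, and N2 sits next to the ring carbonyl. The partner brings C6 and O8. C1-O8 forms and N2-C6 forms, closing a new ring through N5, and the product is `O=C1CC[N:5]2[C@H:1](c3ccc(F)cc3)[O:8][CH2:6][N:2]12`. C1-N5 drops to a single bond, and O8-C6 drops to a single bond as well. The two methylene carbons of the old ring keep all their bonds. The changed group therefore stands directly on an atom that gains a bond, while N2 lies across the ring of atoms being closed.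

Open questions for later me. Does swapping the group on C1 alter the barrier, and by how much? Does anything differ at C1-O8, the new bond on the substituted carbon, or at N2-C6, further off? Where does the step end for each member?

Ground rules for the energies: unless something else is named, an energy here is an electronic energy at ωB97M-V/def2-TZVP on geometries from B3LYP-D3(BJ)/def2-SVP in the gas phase and a barrier is counted from the separated molecules. With the group swapped, from the cyclobutyl member to the 4-fluorophenyl member the barrier in electronic energy above the separated molecules at ωB97M-V/def2-TZVP//B3LYP-D3(BJ)/def2-SVP in the gas phase goes up by 1.2 kcal/mol, from -3.7 kcal/mol to -2.5 kcal/mol.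

Now the two transition states, one member beside the other. The bond orders are of Wiberg's kind, in the IAO basis and the charges are IAO charges, at B3LYP-D3(BJ)/def2-SVP. The group stands on C1. The bond to ask about is C1-O8, then N2-C6, then the charges on C1, N2, O8 and C6. At the saddle points, the two members are about the same in the C1-O8 distance, the N2-C6 distance, the charge on C1, the charge on N2, the charge on O8 and the charge on C6, all at the transition state.

Where on the path does each transition state stand? The transition state of the 4-fluorophenyl member is central, and the transition state of the cyclobutyl member is early.

And where does the step end? The reaction energy in electronic energy between the separate, relaxed molecules of the two sides at ωB97M-V/def2-TZVP//B3LYP-D3(BJ)/def2-SVP in the gas phase for the cyclobutyl member, -34.8 kcal/mol, and that for the 4-fluorophenyl member, -35.1 kcal/mol, are about the same.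

The barriers a second time: the barrier in electronic energy above the separated molecules at B3LYP-D3(BJ)/def2-SVP in the gas phase for the 4-fluorophenyl member, -1.3 kcal/mol, is higher than that for the cyclobutyl member, -5.5 kcal/mol.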